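`[H]/N=[CH:1]/[CH:4](C)[C:8](=O)O`

A methyl group, a hydrogen and a carboxylic acid group sit on C4, and next to it C1 bears a hydrogen, H1, and a doubly bonded nitrogen with a hydrogen of its own, in the step `[H]/N=[CH:1]/[CH:4](C)[C:8](=O)O>>C[CH:4]=[C:1]=N.O=[CH:8]O`. The steps classed with this one are steps that start from one molecule, taken from two public data sets and computed anew; they share one pattern of bonds with it: a carbon-hydrogen bond forms, a carbon-carbon bond breaks, a carbon-hydrogen bond breaks and a carbon-carbon single bond becomes a double bond. In the steps of one class the same bonds change and the same ones share an atom; the members have at most 10 non-hydrogen atoms. The reactant `[H]/N=[CH:1]/[CH:4](C)[C:8](=O)O` is one open-chain molecule with a backbone of three carbons, C1, C4 and C8, the imine at one end and the acid at the other. C8 bears a carbonyl oxygen and a hydroxyl group. No atom carries a formal charge in the drawing, and C4 is given no configuration. Two bonds break in this step, C1-H1 and C4-C8, and one forms, C8-H1, as H1 passes from C1 to C8. At the saddle point the reacting atoms C1, C4, C8 and H1 form a ring of four atoms. The chain is severed between C4 and C8, and two molecules result. The acid carbon C8 now bears the former H1 in place of C4, giving formic acid, `O=CO`. The other fragment is the ketenimine `C[CH:4]=[C:1]=N`, where C1-C4 rises to a double bond and C1 has lost its hydrogen. Electronic energies in the gas phase, barriers from the minimum at the reactant end of the path; both levels on geometries from B3LYP-D3(BJ)/def2-SVP. +1.5 kcal/mol: by so much this step's barrier moves from B3LYP-D3(BJ)/def2-SVP, 90.7 kcal/mol, to ωB97M-V/def2-TZVP, 92.2 kcal/mol. Eight of ten of the 309 steps of its class computed alike show a move between +0.1 kcal/mol and +5.4 kcal/mol, with a median of +2.7 kcal/mol: this step lies inside that span. For a next step of this class computed alike, add the class's median to its barrier at B3LYP-D3(BJ)/def2-SVP and allow 2.7 kcal/mol either way for the barrier at ωB97M-V/def2-TZVP: it held in eight of ten or more of these steps. On this step itself the barrier at B3LYP-D3(BJ)/def2-SVP lies 1.5 kcal/mol from the one at ωB97M-V/def2-TZVP; the median added brings it to 93.4 kcal/mol, 1.2 kcal/mol away: within the allowance. This step is one of the 309 steps counted.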